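Which bonds have to be made and broken in `CS[C:5](C)=[CH2:7].C[C:3](=[O:4])[O:2][OH:6]>>CS[C@:5]1(C)[CH2:7][O:6]1.C[C:3]([OH:4])=[O:2]`?

The step drawn here, read from left to right, is an epoxidation of an alkene by a peracid (the Prilezhaev reaction). Three bonds have to be made: C7-O6, C5-O6 and H6-O4 form. Two have to be broken: O6-H6 and O6-O2 break. Three further bonds change their order as drawn: C7-C5 drops to a single bond, C3-O4 drops to a single bond, and O2-C3 rises to a double bond.

Now look at the two molecules that carry these atoms. The alkene is `[CH2:7]=[C:5](C)SC`, and its double bond joins C5 and C7. C7 is a methylene end, with two hydrogens and no other group. C5 carries two groups: a methyl group and a methylthio group, whose sulfur is bonded to C5 and to a methyl group of its own. The peracid is `C[C:3](=[O:4])[O:2][OH:6]`, peracetic acid. Its chain runs from C3, which bears a methyl group, through O2 to O6, and H6 stands at the end of that chain. C3 also bears O4 by a double bond, and O4 carries no hydrogen as drawn. O6 is bonded to O2 and H6 and to nothing else. The sulfur atom and the three methyl groups keep their bonds as drawn.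

What is new on the right-hand side is a three-membered ring of C5, C7 and O6 in the epoxide `CS[C@:5]1(C)[CH2:7][O:6]1`. C5 now bears the ring oxygen, the ring carbon C7, the methyl group and the methylthio group, and it is drawn as one definite stereocentre. The second product, `C[C:3](=[O:2])[OH:4]`, is acetic acid, with the former H6 now on O4.

In this class two molecules meet at the saddle point; level, geometries and harmonic frequencies: B3LYP-D3(BJ)/def2-SVP; ideal gases, 298.15 K, 1 atm each; barriers count from the separated molecules. A Gibbs free energy of activation adds to the electronic barrier the changes in zero-point energy, thermal enthalpy and, times minus the temperature, entropy. A correction of +10.8 kcal/mol leads from 7.6 kcal/mol in electronic energy to 18.4 kcal/mol in free energy. Two molecules become one unit at the saddle point, so free motion turns into vibration: the entropy term alone comes to +10.7 kcal/mol. Four in five of 177 counted reactions of the class show a correction from +10.2 kcal/mol to +11.8 kcal/mol, median +10.8 kcal/mol; here it lies inside that range. A margin of 1.0 kcal/mol around the electronic barrier plus 10.8 kcal/mol took in at least four in five of these reactions: keep it for a further reaction. 7.6 kcal/mol plus 10.8 kcal/mol makes 18.4 kcal/mol; computed: 18.4 kcal/mol; the gap, 0.0 kcal/mol, lies inside the margin. B3LYP-D3(BJ)/def2-SVP puts this step's electronic barrier too low. On the same geometries ωB97M-V/def2-TZVP gives this step an electronic barrier of 20.6 kcal/mol, though it may overshoot there.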